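Straight from the drawing, `[H]/N=[CH:6]/[O:1]/[CH:8]=[CH:2]/C>>[H]/N=[CH:6]/[CH:2](C)[CH:8]=[O:1]`, what sits at the reacting atoms: C6 carries one hydrogen and an imine nitrogen with its own hydrogen, and C2 carries one hydrogen and a methyl group. The steps of one class all share one pattern of changing bonds between the same elements; in this step a carbon-carbon bond forms, a carbon-oxygen bond breaks, a carbon-oxygen single bond becomes a double bond and a carbon-carbon double bond becomes a single bond; the members are steps that start from one molecule, taken from a public data set and computed anew. Of a structure only the changing bonds, and which of them have an atom in common, decide on membership; 10 non-hydrogen atoms is the largest member's size.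

Now the reactant for my notes: an open chain with O1 as the link, C6 on one side of it and C8 on the other. C6 is the carbon of the carbon-nitrogen double bond. C8 bears one hydrogen and is one end of the carbon-carbon double bond, with C2 at the other end. C6 and C2 are unbonded as drawn, three bonds apart along the chain, through O1 and C8. In this step the new bond C6-C2 forms and C6-O1 breaks. C8-O1 rises to a double bond, and C8-C2 drops to a single bond. At the saddle point C6, O1, C8 and C2 make a ring of four atoms. The product is an open chain again, and what is new in it is an aldehyde group, with O1 as the carbonyl oxygen on C8, and a saturated C2 bearing the methyl group, its hydrogen, C6 and C8. On geometries from B3LYP-D3(BJ)/def2-SVP throughout: electronic energies in the gas phase, with barriers from the minimum at the reactant end of the path. At M06-2X/def2-TZVP this step's barrier is 64.5 kcal/mol, at ωB97M-V/def2-TZVP 61.5 kcal/mol: a move by -3.0 kcal/mol. The class's own record, 82 steps computed alike: a median move of -3.0 kcal/mol, eight of ten from -3.8 kcal/mol to -1.1 kcal/mol: this step lies inside that span. The barrier at ωB97M-V/def2-TZVP of a next step computed alike is estimated by its barrier at M06-2X/def2-TZVP with the class's median added, give or take 1.9 kcal/mol: the sum lay that near in eight of ten or more of the steps counted. Left as it stands, this step's 64.5 kcal/mol at M06-2X/def2-TZVP lies 3.0 kcal/mol from its barrier at ωB97M-V/def2-TZVP; adding the median gives 61.5 kcal/mol and leaves 0.0 kcal/mol: within the allowance. This step belongs to the 82 steps counted.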